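The ring of five reacting atoms at the saddle point of `[N-:9]=[N+:7]=[O:5].COC(=O)O[C:1]1=[CH:3]CCCC1>>COC(=O)O[C@@:1]12CCCC[C@@H:3]1[N:9]=[N:7][O:5]2` is made up of C1, C3, N9, N7 and O5. The step drawn here, read from left to right, is a 1,3-dipolar cycloaddition of nitrous oxide to an alkene. In `[N-:9]=[N+:7]=[O:5]` the chain runs from N9, which carries the formal negative charge, through N7, which carries the formal positive charge, to the terminal O5. In `COC(=O)O[C:1]1=[CH:3]CCCC1` a six-membered carbon ring holds the double bond C1-C3, and C1 also bears the oxygen of a methyl carbonate group. Two bonds form, O5-C1 and N9-C3. C1-C3 drops to a single bond, and O5-N7 drops to a single bond. In the product, C1 carries both O5 and the carbonate oxygen, and C3 carries N9 and keeps its hydrogen.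

The geometry of this saddle point was found at B3LYP-D3(BJ)/def2-SVP, and so were the minima on both sides. The levels ωB97M-V/def2-TZVP and ωB97X-D/def2-TZVP enter as single points on those structures, with no optimisation of their own. What does the single point at ωB97M-V/def2-TZVP do to the barrier of the geometry's own level? What does the one at ωB97X-D/def2-TZVP do? Where does each barrier then stand, and what becomes of the reaction energy?

A word on the convention comes ahead of any figure: unless something else is named, an energy here is an electronic energy at B3LYP-D3(BJ)/def2-SVP in the gas phase and a barrier is counted from the separated molecules. Taking the single points in turn, from B3LYP-D3(BJ)/def2-SVP to ωB97M-V/def2-TZVP//B3LYP-D3(BJ)/def2-SVP the barrier, counted from the separated molecules, rises by 6.2 kcal/mol; both barriers are in electronic energy in the gas phase. Next in turn, from B3LYP-D3(BJ)/def2-SVP to ωB97X-D/def2-TZVP//B3LYP-D3(BJ)/def2-SVP the barrier, counted from the separated molecules, rises by 9.8 kcal/mol; both barriers are in electronic energy in the gas phase. With both shifts stated, the barriers themselves remain, and one set of structures, the saddle point and the minima on both sides as optimised at B3LYP-D3(BJ)/def2-SVP, gives a barrier in electronic energy above the separated molecules in the gas phase of 24.9 kcal/mol at B3LYP-D3(BJ)/def2-SVP, 31.1 kcal/mol at ωB97M-V/def2-TZVP and 34.7 kcal/mol at ωB97X-D/def2-TZVP. These values describe this one saddle point on these structures, and the calculation offers no ruling among the levels.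

The minima on the two sides of the step remain to be compared, from the separate reactants to the product. The step has a reaction energy that comes to -11.3 kcal/mol in electronic energy between the separate, relaxed molecules of the two sides at B3LYP-D3(BJ)/def2-SVP in the gas phase. The single point in the earlier position of the sequence gives a reaction energy that comes to -16.7 kcal/mol in electronic energy between the separate, relaxed molecules of the two sides at ωB97M-V/def2-TZVP//B3LYP-D3(BJ)/def2-SVP in the gas phase. For the remaining single point, the figure is a reaction energy that comes to -10.8 kcal/mol in electronic energy between the separate, relaxed molecules of the two sides at ωB97X-D/def2-TZVP//B3LYP-D3(BJ)/def2-SVP in the gas phase.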